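`O=[C:1]([N:7]=[N+:6]=[N-:4])[CH2:2]CC(F)(F)F`

As drawn, the carbonyl carbon C1 has three partners: the carbonyl oxygen, the azide group through its inner nitrogen N7, and the methylene carbon C2, which bears a second methylene group ending in the trifluoromethyl group: `O=[C:1]([N:7]=[N+:6]=[N-:4])[CH2:2]CC(F)(F)F>>[N:4]#[N:6].O=[C:1]=[N:7][CH2:2]CC(F)(F)F`. As drawn, from left to right, this step is a Curtius rearrangement. The left side is one molecule, the acyl azide `[N-:4]=[N+:6]=[N:7][C:1](=O)[CH2:2]CC(F)(F)F`, whose nitrogen chain runs from N7 through N6 to N4, with a positive formal charge on N6 and a negative one on N4. The right side holds two molecules: dinitrogen `[N:4]#[N:6]`, made up of N4 and N6, and the isocyanate `O=[C:1]=[N:7][CH2:2]CC(F)(F)F`, in which no atom bears a formal charge. C2-N7 is the new bond on the product side, as C2 passes from C1 to N7. C2-C1 is gone, and N7-N6 breaks. C1-N7 rises to a double bond. In the isocyanate, C1 stands between the oxygen and N7, with a double bond to each, and N7 has C2 as its other partner. N6-N4 is drawn as a triple bond in dinitrogen. All energies are electronic energies in the gas phase; by reaction energy is meant the difference between the separate, relaxed molecules of the two sides; both levels are run on one set of geometries, from B3LYP-D3(BJ)/def2-SVP. From B3LYP-D3(BJ)/def2-SVP to ωB97M-V/def2-TZVP this step's reaction energy goes from -42.4 kcal/mol to -50.5 kcal/mol; that is a shift of -8.1 kcal/mol. Over 224 counted steps of this class, the shift has its median at -9.1 kcal/mol; -9.6 kcal/mol to -8.6 kcal/mol holds eight of ten; this step, one of those counted, lies over that span. As to a further step of the class, its reaction energy at B3LYP-D3(BJ)/def2-SVP less 9.1 kcal/mol stands for the one at ωB97M-V/def2-TZVP, give or take 0.5 kcal/mol, as far as that span reaches from the median; the margin tells how well the one level can stand in for the other in this class, not how accurate either is. This step by the rule: -42.4 kcal/mol less 9.1 kcal/mol comes to -51.5 kcal/mol; the calculation at ωB97M-V/def2-TZVP has -50.5 kcal/mol; 1.0 kcal/mol apart, outside the margin.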